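`C[C:2](C)=[CH:9]/[C:8](N)=[CH:1]/N` is the starting structure of the first reaction; `N[C:12](N)=[N:3]O` and `C[C:6](N)=[O:5]` are the two starting structures of the second reaction.

The first reaction begins with a single open-chain diene. C2 is doubly bonded to C9, C9 is singly bonded to C8, and C8 is doubly bonded to C1, which gives a backbone of four carbons with a single bond in the middle. C2 carries two methyl groups and no hydrogen. C9 carries one hydrogen and nothing else beyond its two chain neighbours. C8 carries an amino group, and C1, at the other end of the chain, carries a second amino group and one hydrogen. The two ends of the backbone are C2 and C1, and they are the atoms to watch.

What must change to get a ring out of an open chain? `C[C:2]1(C)[CH:9]=[C:8](N)[CH:1]1N` is the product of the first reaction, and its skeleton is a four-membered ring of C2, C9, C8 and C1. C2-C1 forms and closes the ring by joining the two ends of the chain. C8-C1 drops to a single bond, C2-C9 drops to a single bond, and C8-C9 rises to a double bond. Two double bonds go in, one comes out, and the one that comes out stands between C8 and C9, where the start had a single bond. C2 is now a quaternary ring carbon, its four neighbours being the two methyl carbons, C9 and C1. C1 has become a saturated ring carbon with its amino group and its hydrogen, and C8 keeps its amino group on the ring double bond. What stands at the end that was absent at the start is the ring itself, with a new carbon-carbon single bond and a double bond in a new place.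

The second reaction begins with two separate molecules. In one of them a central carbon, C12, bears two amino groups and is doubly bonded to N3, and N3 carries a hydroxyl group. The other is an amide: C6 bears a methyl group and an amino group and is doubly bonded to O5. Each molecule brings one double bond between carbon and a heteroatom, C12 to N3 in the one, C6 to O5 in the other. `C[C:6]1(N)[O:5][C:12](N)(N)[N:3]1O` is the product of the second reaction, one molecule built on a four-membered ring that runs C6, O5, C12, N3 and back to C6. Two bonds form: C6-N3 forms and O5-C12 forms, and each joins an atom of the amide to an atom of its partner. C6-O5 drops to a single bond and C12-N3 drops to a single bond. C6 keeps its methyl and amino groups, C12 keeps its two amino groups, and N3 keeps its hydroxyl group. What stands at the end that was absent at the start is a ring in which carbon alternates with oxygen and nitrogen, in a product with no double bond left anywhere.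

Side by side, the drawings show some common ground. Each reaction ends in a single molecule with a four-membered ring, each product carries amino groups on ring carbons, and no atom leaves in either reaction. Beyond that they part in many ways. The ring of the first reaction is made of carbon alone and carries one double bond; the ring of the second reaction holds carbon, oxygen and nitrogen and carries none. The first reaction closes one new bond between the two ends of one chain, and the second reaction makes two new bonds between separate molecules. The substituents are of different kinds too: methyl groups and amino groups in the first reaction, and in the second reaction a methyl group, three amino groups and a hydroxyl group.

Counting what enters each drawing, the second reaction starts from two molecules, the first reaction from one; in neither is a hydrogen among the atoms whose bonds form or break.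

All barriers here stand at ωB97M-V/def2-TZVP on geometries from B3LYP-D3(BJ)/def2-SVP in the gas phase; the first reaction's barriers are counted from the minimum at the reactant end of the path, the second's from the separated molecules. A frequency calculation at B3LYP-D3(BJ)/def2-SVP gives the zero-point and thermal terms; the temperature is 298.15 K.

For the first reaction, in kcal/mol: 36.8 in electronic energy, 35.6 with zero-point energy, 35.1 as an enthalpy, 36.4 as a free energy (harmonic, 1 atm), 36.2 as a free energy (low modes after Grimme, 1 M).

The second reaction's barrier in kcal/mol: electronic energy 36.9; with zero-point energy 37.8; enthalpy 36.5; free energy (harmonic, 1 atm) 52.1; free energy (low modes after Grimme, 1 M) 49.9.

At 298.15 K a move of the standard state from 1 atm to 1 M takes 1.9 kcal/mol (RT ln 24.46) off a free-energy barrier where two molecules become one saddle point, as in the second reaction; where one species goes in, as in the first reaction, it changes nothing. Apart from the standard state, the last step moves the first reaction's barrier by -0.2 and the second's by -0.3 kcal/mol: the low modes' treatment after Grimme.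

Across the diene that closes on itself and the two molecules that close into one ring, with zero-point energy the first reaction's barrier changes by -1.2 and the second reaction's by +0.9 kcal/mol: the lower step, by 2.1 kcal/mol, is the first reaction's. With the all-carbon ring on one side and the ring of carbon, oxygen and nitrogen on the other, the two barriers, within 1.0 kcal/mol of each other in electronic energy, lie 13.7 kcal/mol apart in free energy (low modes after Grimme, 1 M), the second reaction's the higher.

The diene joins its own two ends, and the amide and its partner join each other at two places. Step by step, the first reaction's barrier less the second's changes by -2.1 with zero-point energy, by +0.8 on the way to enthalpy, by -14.3 on the way to free energy and by +2.0 kcal/mol in the last step: together -13.6 kcal/mol, from -0.1 kcal/mol in electronic energy to -13.7 kcal/mol in free energy (low modes after Grimme, 1 M); a plus raises the first reaction's barrier against the second's. Of the four steps the step to free energy moves the gap most; the step to free energy and the last step pull against each other.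

Two molecules go into the second reaction and one into the first, and going from enthalpy to free energy (harmonic, 1 atm) moves the second reaction's barrier by +15.6 and the first reaction's by +1.3 kcal/mol: the second reaction's step is the higher by 14.3 kcal/mol.

One molecule, the diene, enters the first reaction and is still one structure at its saddle point. The first reaction: translation 0.0, rotation +0.1, vibrations +1.2 kcal/mol: together the step of +1.3 kcal/mol from enthalpy to free energy (harmonic, 1 atm). On the other side, the amide and its partner are two molecules at the start and one structure at the saddle point, where C6-N3 and O5-C12 are the bonds that form. The second reaction's step from enthalpy to free energy (harmonic, 1 atm), +15.6 kcal/mol, by its parts: +10.9 from translation, +6.1 from rotation, -1.4 kcal/mol from vibrations. Setting the diene beside the amide and its partner, of the two steps from enthalpy to free energy, the motion of whole molecules (translation and rotation) gives +17.0 in the second reaction and +0.1 kcal/mol in the first reaction: in the second reaction the vibrations give back a part of what the lost motion costs.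

For these two ring closures, the step from enthalpy to free energy is the higher for the reaction from two molecules, as in 100 of 100 pairs of this kind. At the saddle point the two partners are one structure: what were free motions of two whole molecules are vibrations of one; that costs entropy, and so free energy at 298.15 K.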